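Bonds to make in `O=C(C(F)(F)F)[C:6]#[N+:9][S-:2].C[C:5](c1cccs1)=[O:1]>>C[C@:5]1(c2cccs2)[S:2][N:9]=[C:6](C(=O)C(F)(F)F)[O:1]1`: C6-O1 and S2-C5. Nothing is cut outright. O1-C5 drops to a single bond, and C6-N9 goes from triple to double as drawn.

The step drawn here, read from left to right, is a 1,3-dipolar cycloaddition of a nitrile sulfide to a carbonyl group.

Reading the partners: in `O=C([C:6]#[N+:9][S-:2])C(F)(F)F`, S2 carries the formal negative charge and N9 the formal positive one, and C6 bears the trifluoroacetyl group. In `C[C:5](=[O:1])c1cccs1`, C5 bears a methyl group and a thiophene ring. The product `C[C@@:5]1(c2cccs2)[O:1][C:6](C(=O)C(F)(F)F)=[N:9][S:2]1` contains a new five-membered ring. S2 ends up on C5 and O1 on C6, with N9 now doubly bonded to C6.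

How high is the saddle point on the way there? And what becomes of that number when the kind of energy or the level is swapped?

Convention for these notes: unless something else is named, barriers are counted from the separated molecules and given in electronic energy, in the gas phase, at ωB97M-V/def2-TZVP//B3LYP-D3(BJ)/def2-SVP. On that footing, the step has a barrier of 7.5 kcal/mol at ωB97M-V/def2-TZVP//B3LYP-D3(BJ)/def2-SVP in the gas phase, in electronic energy, above the separated molecules.

Kind of energy, one term at a time. With zero-point energy included, the same saddle point shows a barrier of 8.2 kcal/mol at ωB97M-V/def2-TZVP//B3LYP-D3(BJ)/def2-SVP in the gas phase, in electronic energy with zero-point energy, above the separated molecules. The enthalpy of activation is the difference in enthalpy between the saddle point and the separated molecules. For this step that is a barrier of 7.8 kcal/mol at ωB97M-V/def2-TZVP//B3LYP-D3(BJ)/def2-SVP in the gas phase, in enthalpy, above the separated molecules. Free energy comes next, and the harmonic treatment gives a barrier of 22.8 kcal/mol at ωB97M-V/def2-TZVP//B3LYP-D3(BJ)/def2-SVP in the gas phase, in free energy (harmonic, 1 atm), above the separated molecules. On the geometry's own footing, going from electronic energy to free energy (harmonic, 1 atm) at B3LYP-D3(BJ)/def2-SVP in the gas phase raises the barrier, counted from the separated molecules, by 15.3 kcal/mol. Treating the low modes the Grimme way gives a barrier of 23.2 kcal/mol at ωB97M-V/def2-TZVP//B3LYP-D3(BJ)/def2-SVP in the gas phase, in free energy (low modes after Grimme, 1 atm), above the separated molecules. Then the standard state: the harmonic treatment now gives a barrier of 20.9 kcal/mol at ωB97M-V/def2-TZVP//B3LYP-D3(BJ)/def2-SVP in the gas phase, in free energy (harmonic, 1 M), above the separated molecules. With the Grimme low modes, the step has a barrier of 21.3 kcal/mol at ωB97M-V/def2-TZVP//B3LYP-D3(BJ)/def2-SVP in the gas phase, in free energy (low modes after Grimme, 1 M), above the separated molecules.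

Now back to electronic energy: keep the geometries and swap the level. Side by side, the barrier in electronic energy above the separated molecules in the gas phase, always with the saddle point and the minima on both sides as optimised at B3LYP-D3(BJ)/def2-SVP, comes to 2.2 kcal/mol at B3LYP-D3(BJ)/def2-SVP, 2.2 kcal/mol at B3LYP-D3(BJ)/6-31G(d), 7.0 kcal/mol at B3LYP-D3(BJ)/def2-TZVP, 6.3 kcal/mol at PBE0-D3(BJ)/def2-TZVP and 7.5 kcal/mol at ωB97M-V/def2-TZVP. Taking the shifts one at a time, set against B3LYP-D3(BJ)/def2-SVP, B3LYP-D3(BJ)/6-31G(d)//B3LYP-D3(BJ)/def2-SVP moves the barrier, counted from the separated molecules, by 0.0 kcal/mol: the two values count as about the same; both barriers are in electronic energy in the gas phase. Next, set against B3LYP-D3(BJ)/def2-SVP, B3LYP-D3(BJ)/def2-TZVP//B3LYP-D3(BJ)/def2-SVP raises the barrier, counted from the separated molecules, by 4.8 kcal/mol; both barriers are in electronic energy in the gas phase. Last of the three, set against B3LYP-D3(BJ)/def2-SVP, PBE0-D3(BJ)/def2-TZVP//B3LYP-D3(BJ)/def2-SVP raises the barrier, counted from the separated molecules, by 4.1 kcal/mol; both barriers are in electronic energy in the gas phase.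

Where does the step lead? The path shows a reaction energy of -15.1 kcal/mol at B3LYP-D3(BJ)/def2-SVP in the gas phase, in electronic energy, between the minima at the two ends of the path. The path has a reaction energy of -27.0 kcal/mol at ωB97M-V/def2-TZVP//B3LYP-D3(BJ)/def2-SVP in the gas phase, in electronic energy, between the minima at the two ends of the path.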